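Which bonds are made and broken in `COC(=O)C[C:3](/[CH:9]=[N:5]/C)=[N+:8]=[N-:2]>>COC(=O)C[c:3]1[cH:9][n:5](C)[n:2][n:8]1`, and what stands on each side of this step?

The step drawn here, read from left to right, is a ring closure of an alpha-diazoimine to a 1,2,3-triazole.

N5-N2 is the one bond to be made, and no pair of bonded atoms is parted. On the reactant side the molecule is an open chain with no ring. C3 has three partners: N8 of the diazo group, whose far end is N2; the imine carbon C9; and a methylene group that leads to a methyl ester. C9 bears one hydrogen and is double-bonded to N5, and N5 bears a methyl group. N8 holds a formal positive charge and N2 a formal negative charge, and N8 is the sole partner of N2. On the product side the molecule carries no formal charge on any atom and contains a ring of five atoms, two carbons and three nitrogens. The new N5-N2 bond closes that ring. Written with localised bonds, N5-C9 and C3-N8 each drop to a single bond and C9-C3 rises to a double bond. N5 now has three partners, the methyl carbon, C9 and N2, and N2 now has two, N5 and N8.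

A reaction energy is the difference between the reactant and the product, each at its lowest located minimum; electronic energies in the gas phase are used throughout; the geometries come from B3LYP-D3(BJ)/def2-SVP and stay the same at both levels.

For this step the calculation gives a reaction energy of -23.6 kcal/mol at B3LYP-D3(BJ)/def2-SVP and of -21.4 kcal/mol at B3LYP-D3(BJ)/def2-TZVP; that is a shift of +2.2 kcal/mol.

Within the class, over 92 counted steps, the shift has a median of +2.3 kcal/mol, eight of ten from +1.9 kcal/mol to +2.8 kcal/mol; this step is among those counted and lies inside that span.

On a further step of the class, the class's rule gives its reaction energy at B3LYP-D3(BJ)/def2-TZVP as the one at B3LYP-D3(BJ)/def2-SVP plus 2.3 kcal/mol, give or take 0.5 kcal/mol (how far the span above reaches from its median); what the margin covers is the shift's spread among the counted steps, not the error of either level.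

On this step: -23.6 kcal/mol plus 2.3 kcal/mol gives -21.3 kcal/mol, where B3LYP-D3(BJ)/def2-TZVP gives -21.4 kcal/mol; the difference, 0.1 kcal/mol, is inside the margin.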